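A: The forecaster could see the drawn structures, the bonds that change, the level, the medium and what was asked. Every number of the calculation stayed hidden from it. The step as drawn is `Fc1cccc(-c2ccccc2[C:1]2=[CH:4][C:9](=[O:5])[C:3](=[O:8])[O:2]2)c1>>Fc1cccc(-c2ccccc2[C:1]([CH:4]=[C:9]=[O:5])=[O:2])c1.[C-:3]#[O+:8]`.

B: Name it, and walk me round the atoms.

A: As drawn, from left to right, this step is a loss of carbon monoxide from a furan-2,3-dione to an alpha-oxoketene. The reactant holds a five-membered ring. In that ring C1 bears the fluorinated aryl group and shares the double bond with C4. C3 bears O8 as a carbonyl oxygen, and C9 bears O5 in the same way.

B: Which bonds go?

A: O2-C3 and C3-C9 break. C3 then leaves with O8 as carbon monoxide. An open chain stays behind, with O2 as the carbonyl oxygen on C1 and with C4, C9 and O5 as the ketene unit.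

B: How did the forecaster picture the two breaking bonds?

A: The forecaster reasoned that a bond between two carbonyl carbons would be weak and would stretch readily. It expected a lactone bond to be stiffened by donation from the ring oxygen. C3-C9 should therefore stretch a long way at the saddle point, and O2-C3 should stretch only moderately.

B: And the transition state as a whole?

A: The forecaster argued that an uphill reaction should push the transition state toward the product side. It judged the transition state central all the same, since both bonds should still be within bonding reach.

B: The barrier?

A: It guessed the barrier from what the thermolysis of such dicarbonyl rings should demand.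

B: Now the calculation. Take O2-C3 first.

A: The optimised structures have an O2-C3 distance of 1.39 Å at the reactant end of the path and an O2-C3 distance of 2.06 Å at the transition state. The forecast of 1.80 Å for O2-C3 was 0.26 Å too short.

B: And the carbon-carbon bond?

A: Here the computed path runs from a C3-C9 distance of 1.56 Å at the reactant end of the path to a C3-C9 distance of 2.08 Å at the transition state. The forecast of 2.10 Å for C3-C9 was 0.02 Å too long, which counts as a hit.

B: How far have the two bonds come at the saddle point?

A: The bond orders are of Wiberg's kind, in the IAO basis and the charges are IAO charges, at B3LYP-D3(BJ)/def2-SVP. The bond order of C3-C9 at the transition state, 0.36, is larger than that of O2-C3, 0.25. In these terms, O2-C3 has made 75% of its change in bond order at the transition state, and C3-C9 has made 59% of its change in bond order. The two breaking bonds have made 67% of their change in bond order on average. The blind forecast that the transition state would be central does not hold: the transition state is late.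

B: Which of the two moves first, and is there any intermediate stop?

A: Along the path O2-C3 changes before C3-C9, and O2-C3 is further along than C3-C9 at the transition state. The path runs in one stage, with a synchronicity of 0.88 at the transition state.

B: What do the neighbouring bonds look like at that point?

A: The saddle point has a bond order of 1.57 for O2-C1 at the transition state, a bond order of 2.39 for C3-O8 and a bond order of 1.95 for O5-C9.

B: And the departing carbon?

A: C3 carries 0.47 e on C3 at the reactant end of the path and then 0.27 e on C3 at the transition state.

B: Now the energies. Where does the far end of the path lie?

A: The level is ωB97X-D/def2-SVP//B3LYP-D3(BJ)/def2-SVP in the gas phase and the energies are given in electronic energy, unless something else is named; a barrier is counted from the minimum at the reactant end of the path. For the whole step the calculation has a reaction energy in electronic energy between the minima at the two ends of the path at ωB97X-D/def2-SVP//B3LYP-D3(BJ)/def2-SVP in the gas phase that comes to 19.9 kcal/mol.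

B: And the climb itself?

A: Across the functionals, keeping the structures of the saddle point and of the minima on both sides as B3LYP-D3(BJ)/def2-SVP gave them, the barrier in electronic energy above the minimum at the reactant end of the path in the gas phase is 28.1 kcal/mol at B3LYP-D3(BJ)/def2-SVP, 24.6 kcal/mol at B3LYP-D3(BJ)/def2-TZVP, 30.6 kcal/mol at M06-2X/6-31G(d), 27.8 kcal/mol at ωB97M-V/def2-TZVP and 33.0 kcal/mol at ωB97X-D/def2-SVP. The blind forecast of 32.0 kcal/mol for the barrier in electronic energy above the minimum at the reactant end of the path at ωB97X-D/def2-SVP//B3LYP-D3(BJ)/def2-SVP in the gas phase was 1.0 kcal/mol too low, which counts as a hit. With the geometries unchanged, a better level, ωB97M-V/def2-TZVP, gives this step a reaction energy of +11.8 kcal/mol.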